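`O=[C:5]1[CH2:6][CH2:1][N:9]1c1c(F)c(F)c(F)c(F)c1F>>O=[C:5]=[N:9]c1c(F)c(F)c(F)c(F)c1F.[CH2:6]=[CH2:1]`

`CC[N:9]1[CH2:1][CH2:6][C:5]1=O>>CC[N:9]=[C:5]=O.[CH2:1]=[CH2:6]`

As drawn, from left to right, either reaction is a [2+2] cycloreversion of a beta-lactam to an alkene and an isocyanate.

Same in the pentafluorophenyl member and the ethyl member: a four-membered ring of N9, C1, C6 and C5. Going round it, C5 is bonded to C6, C6 to C1, C1 to N9, and N9 back to C5. C5 carries the carbonyl oxygen, C6 and C1 are methylene carbons, and N9 is the ring nitrogen, so each molecule is an amide closed into a ring. The ring carbons carry no substituent.

Two ring bonds go in both reactions, and they lie opposite each other: C6-C5 breaks and C1-N9 breaks. No new bond joins two atoms that were apart in the ring. The other two ring bonds stay: C6-C1 rises to a double bond, and N9-C5 rises to a double bond. The carbonyl oxygen stays on C5.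

The one change is the group on N9. In the pentafluorophenyl member, N9 carries a benzene ring through one ring carbon, with fluorine on all five remaining ring carbons. In the ethyl member, N9 carries a two-carbon chain, bonded through its methylene carbon. Either group sits directly on a reacting atom: N9 itself loses its bond to C1. No bond inside either group changes as drawn.

C1 and C6 leave as ethene from both members. N9, C5 and the oxygen remain as the isocyanate unit, with the group still on N9: pentafluorophenyl isocyanate from one member, ethyl isocyanate from the other.

For either member a barrier is the height above the reactant at its lowest located minimum; two barriers that lie 1.0 kcal/mol or less apart count as too close to call; both media use one set of geometries, optimised in the gas phase; the barriers are given in electronic energy, all of them at B3LYP-D3(BJ)/def2-SVP.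

For the pentafluorophenyl member the barrier in the gas phase is 53.7 kcal/mol, for the ethyl member it is 58.6 kcal/mol; between the two lies a gap of 4.9 kcal/mol, the pentafluorophenyl member being the lower.

In a conductor-like polarizable continuum model of acetonitrile, the pentafluorophenyl member has a barrier of 54.0 kcal/mol and the ethyl member one of 60.1 kcal/mol; the pentafluorophenyl member's is the lower by 6.1 kcal/mol.

From the gas phase to the conductor-like model of acetonitrile the pentafluorophenyl member's barrier moves by +0.3 kcal/mol and the ethyl member's by +1.5 kcal/mol; the gap, the ethyl member's barrier less the pentafluorophenyl member's, goes from +4.9 kcal/mol to +6.1 kcal/mol: a move of 1.2 kcal/mol.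

Over 41 counted pairs, made of 32 reactions of this class, 0.7 kcal/mol is the median size of a barrier's move and 0.9 kcal/mol that of a gap's; eight of ten gaps move by 1.3 kcal/mol or less; the order that is called in the gas phase, in 12 pairs, stands in the conductor-like model of acetonitrile in 12, is turned round in none and is too close to call in none; this pair is one of those counted.

Should a further pair of this class come up, the gap in the conductor-like model of acetonitrile is estimated as the gap in the gas phase, plus or minus 1.3 kcal/mol in eight cases of ten; a single barrier moves no further here than a gap: 0.7 kcal/mol in the median against 0.9 kcal/mol; these numbers are on the change of medium alone, not on how true the continuum model is.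

This pair's gap moves by 1.2 kcal/mol, within the allowance of 1.3 kcal/mol; the order of the two holds, with the pentafluorophenyl member the lower in the gas phase as in the conductor-like model of acetonitrile.

How often such an estimate holds was counted on some computed cases of the class; for further cases it may hold less often.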